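`CC(C)O[C@H:7]1[CH:4]=[C:5](C(F)(F)F)[O:8]1`

Which bonds have to be made and broken, among O8-C7, O8-C5, C4-C7 and C5-C4, in `CC(C)O[C@H:7]1[CH:4]=[C:5](C(F)(F)F)[O:8]1>>CC(C)O/[CH:7]=[CH:4]/[C:5](C(F)(F)F)=[O:8]`? The step drawn here, read from left to right, is a four-electron ring opening of a 2H-oxete.

O8-C7 breaks, and no bond forms between atoms that were apart. O8-C5 rises to a double bond, C5-C4 drops to a single bond, and C4-C7 rises to a double bond.

What is the molecule on the left? It is a ring of four atoms, running O8, C7, C4, C5 and back to O8, with its one double bond between C4 and C5.

What sits at these atoms? C7 carries one hydrogen and the isopropoxy group, and it is a stereocentre as drawn. C4 carries one hydrogen. C5 carries the trifluoromethyl group.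

What is the molecule on the right? It is an open chain, a trifluoromethyl ketone with O8 as the carbonyl oxygen on C5. The isopropoxy group and C5 stand trans across the double bond between C7 and C4, and C7 is no stereocentre here.

No structure was relaxed in a solvent model: each such model acts on the gas-phase geometries as they are; the level is B3LYP-D3(BJ)/def2-SVP throughout, and the kind of energy is electronic; each barrier stands above the reactant at its lowest located minimum. For this step a barrier of 4.4 kcal/mol in a conductor-like polarizable continuum model of acetonitrile stands beside one of 4.6 kcal/mol in the SMD (solvation model based on density) continuum model of acetonitrile; that makes a shift of +0.2 kcal/mol. Among the steps counted for the class, 318 in all, the median shift of the barrier is +0.3 kcal/mol; eight of ten lie between +0.1 kcal/mol and +0.5 kcal/mol; this step is one of the counted; it lies within that span. Turning to a further step of this class, add 0.3 kcal/mol to its barrier in the conductor-like model of acetonitrile to estimate the one in the SMD model of acetonitrile, in most cases within 0.2 kcal/mol, the farthest that the span runs from its median; the margin tells how well the one model's barrier can stand in for the other's, nothing on either model's accuracy; the margin of this class is larger than half of its median shift (0.2 kcal/mol against 0.3 kcal/mol): in eight of ten counted steps the barrier shifts the same way, by +0.1 kcal/mol at one end and +0.5 kcal/mol at the other. For the step at hand, 4.4 kcal/mol plus 0.3 kcal/mol gives 4.7 kcal/mol; computed in the SMD model of acetonitrile, the barrier is 4.6 kcal/mol, so that 0.1 kcal/mol lies between the two, inside the margin; without the 0.3 kcal/mol of the rule the gap is 0.2 kcal/mol.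

How often such an estimate holds was counted on some computed cases of the class; for further cases it may hold less often.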